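The question is which bonds change when a chlorinated quinone meets a peracid, and what the calculation gives for that step. In `O=C1C=C(Cl)C(=O)[CH:10]=[CH:1]1.C[C:6](=[O:9])[O:4][OH:3]>>O=C1C=C(Cl)C(=O)[C@H:10]2[C@@H:1]1[O:3]2.C[C:6]([OH:9])=[O:4]`, each of the reacting carbons C1 and C10 carries one hydrogen and is bonded to a ring carbonyl carbon. The step drawn here, read from left to right, is an epoxidation of an alkene by a peracid (the Prilezhaev reaction). On the left, `O=C1[CH:1]=[CH:10]C(=O)C(Cl)=C1` is the quinone: a six-membered ring with two carbonyl groups opposite each other and two ring double bonds, of which C1-C10 bears no chlorine. The chlorine stands on the other double bond, on the ring carbon next to the carbonyl group that is bonded to C10. Its partner `C[C:6](=[O:9])[O:4][OH:3]` is peracetic acid: C6 carries a methyl group, a double bond to O9 and a single bond to O4; O4 is bonded to O3, and O3 to H3. On the right stand the epoxide `O=C1C=C(Cl)C(=O)[C@@H:10]2[O:3][C@H:1]12` and acetic acid `C[C:6](=[O:4])[OH:9]`. C1-O3 and C10-O3 are new bonds, and they close a three-membered ring of C1, C10 and O3, in which C1-C10 drops to a single bond. O3-O4 breaks. H3 passes from O3 to O9: O3-H3 breaks and H3-O9 forms. At C6, O4-C6 rises to a double bond and C6-O9 drops to a single bond. The geometries come from B3LYP-D3(BJ)/def2-SVP and stay the same at both levels; all energies are electronic energies in the gas phase; each reaction energy is taken between the separate, relaxed molecules of the two sides. For this step the calculation gives a reaction energy of -46.8 kcal/mol at M06-2X/def2-TZVP and of -43.7 kcal/mol at ωB97M-V/def2-TZVP: a shift of +3.1 kcal/mol. Over 503 counted steps of this class, the shift has its median at +3.1 kcal/mol; +2.5 kcal/mol to +3.8 kcal/mol holds eight of ten; among those counted, this step lies inside that span. For a further step in this class, add 3.1 kcal/mol to the value at M06-2X/def2-TZVP, and the result estimates its reaction energy at ωB97M-V/def2-TZVP, usually to within 0.7 kcal/mol, as far as that span reaches from the median; what the margin covers is the shift's spread among the counted steps, not the error of either level. Worked on this step, -46.8 kcal/mol plus 3.1 kcal/mol makes -43.7 kcal/mol: the value at ωB97M-V/def2-TZVP, to the tenth.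

How often such an estimate holds was counted on some computed cases of the class; for further cases it may hold less often.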